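Start with the reactant on the left of `CC(=O)O[C:4]1=[CH:1][C:3](=O)[C@@H:8]1Cl>>CC(=O)O/[C:4]([CH:1]=[C:3]=O)=[CH:8]\Cl`. It is a four-membered ring carrying one ketone and one ring double bond. An acetoxy group sits on C4, and C8 carries a chlorine and a hydrogen. C3 is the ketone carbon, and C1 carries a single hydrogen. C8 and C3 are neighbours in the ring, and the bond between them is the one to watch. The same atoms appear on both sides of the arrow, so nothing is added or lost.

Reading across, C3-C8 breaks and the ring is gone. C3-C1 rises to a double bond, and C3 keeps its oxygen. C4-C8 rises to a double bond, and C1-C4 drops to a single bond. The acetoxy group stays on C4 and the chlorine stays on C8.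

As drawn, from left to right, this step is an electrocyclic ring opening of a cyclobutenone to a vinylketene.

How high is the barrier for this opening? When somebody quotes one figure for it, where does the count begin? And how far does that figure move when the method or the surroundings change, with the same structures kept?

Unless something else is named, an energy here is an electronic energy at ωB97M-V/def2-TZVP on geometries from B3LYP-D3(BJ)/def2-SVP in the gas phase, and a barrier is counted from the reactant at its lowest located minimum. For this ring opening, the calculation has a barrier in electronic energy above the reactant at its lowest located minimum at ωB97M-V/def2-TZVP//B3LYP-D3(BJ)/def2-SVP in the gas phase that comes to 24.8 kcal/mol.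

The path itself also ends in a minimum on the reactant side, and that is a starting point of its own. Counted from there, the computed figure is a barrier in electronic energy above the minimum at the reactant end of the path at ωB97M-V/def2-TZVP//B3LYP-D3(BJ)/def2-SVP in the gas phase that comes to 24.8 kcal/mol.

Now leave the structures alone and change only the method. With the saddle point and the minima on both sides kept as optimised at B3LYP-D3(BJ)/def2-SVP, the barrier in electronic energy above the reactant at its lowest located minimum in the gas phase comes to 21.3 kcal/mol at B3LYP-D3(BJ)/def2-SVP, 20.2 kcal/mol at B3LYP-D3(BJ)/def2-TZVP, 23.0 kcal/mol at PBE0-D3(BJ)/def2-TZVP, 26.1 kcal/mol at ωB97X-D/6-311+G(d,p) and 24.8 kcal/mol at ωB97M-V/def2-TZVP.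

I want each move spelled out against the method that built the geometries. To begin, in electronic energy in the gas phase, the change from B3LYP-D3(BJ)/def2-SVP to B3LYP-D3(BJ)/def2-TZVP//B3LYP-D3(BJ)/def2-SVP lowers the barrier, counted from the reactant at its lowest located minimum, by 1.2 kcal/mol. Next, in electronic energy in the gas phase, the change from B3LYP-D3(BJ)/def2-SVP to PBE0-D3(BJ)/def2-TZVP//B3LYP-D3(BJ)/def2-SVP raises the barrier, counted from the reactant at its lowest located minimum, by 1.6 kcal/mol. And for the remaining comparison, in electronic energy in the gas phase, the change from B3LYP-D3(BJ)/def2-SVP to ωB97X-D/6-311+G(d,p)//B3LYP-D3(BJ)/def2-SVP raises the barrier, counted from the reactant at its lowest located minimum, by 4.7 kcal/mol.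

Last come the surroundings of the molecule: two solvents, with two continuum models for each. Going from the gas phase to a conductor-like polarizable continuum model of toluene at B3LYP-D3(BJ)/def2-SVP, in electronic energy, raises the barrier, counted from the reactant at its lowest located minimum, by 1.1 kcal/mol. With the second model of that solvent, going from the gas phase to the SMD (solvation model based on density) continuum model of toluene at B3LYP-D3(BJ)/def2-SVP, in electronic energy, raises the barrier, counted from the reactant at its lowest located minimum, by 1.8 kcal/mol. Now the other solvent: going from the gas phase to a conductor-like polarizable continuum model of acetonitrile at B3LYP-D3(BJ)/def2-SVP, in electronic energy, raises the barrier, counted from the reactant at its lowest located minimum, by 2.1 kcal/mol. Its second model completes the set: going from the gas phase to the SMD (solvation model based on density) continuum model of acetonitrile at B3LYP-D3(BJ)/def2-SVP, in electronic energy, raises the barrier, counted from the reactant at its lowest located minimum, by 2.7 kcal/mol.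

And where does the step lead? The opening comes with a reaction energy of 1.0 kcal/mol in electronic energy between the minima at the two ends of the path at B3LYP-D3(BJ)/def2-SVP in the gas phase. The path ends with a reaction energy of 2.8 kcal/mol in electronic energy between the minima at the two ends of the path at ωB97M-V/def2-TZVP//B3LYP-D3(BJ)/def2-SVP in the gas phase.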